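Two molecules, and I draw them with their labels: `COC[N:6]=[N+:3]=[N-:8]` and `CCO[CH:7]=[C:5](C)C`. In the azide, N6 carries the methoxymethyl group, N3 is the middle nitrogen and N8 is the terminal one. In the other molecule, C7 carries the ethoxy group and one hydrogen, C5 carries two methyl groups, and a double bond joins them. The two ends of the azide have to reach the two ends of that double bond. A ring of five atoms closes. That much is shared. What differs is the pairing, and there are exactly two.

In the methyl-bearing carbon at terminal nitrogen path, N8 bonds to C5 and N6 bonds to C7: `COC[N:6]=[N+:3]=[N-:8].CCO[CH:7]=[C:5](C)C>>CCO[C@H:7]1[N:6](COC)[N:3]=[N:8][C:5]1(C)C`. In the methyl-bearing carbon at substituted nitrogen path, N6 bonds to C5 and N8 bonds to C7, and the product is `CCO[C@@H:7]1[N:8]=[N:3][N:6](COC)[C:5]1(C)C`. There the carbon with the two methyl groups is bonded to the nitrogen with the methoxymethyl group. In each product, C7-C5 drops to a single bond and N6-N3 drops to a single bond. That leaves three questions. How long are the new bonds at each transition state? How far has each one come there? Which pairing has the lower barrier?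

I take the pairing of N8 with C5 now. The optimised structure has 2.29 Å for N6-C7 and 2.02 Å for N8-C5 at the transition state of the methyl-bearing carbon at terminal nitrogen path. The reacting atoms form a ring of five atoms there. Next, how far has each bond come? By bond order is meant the Wiberg bond order in the IAO basis, at B3LYP-D3(BJ)/def2-SVP. In the calculation, N6-C7 has made 26% of its change in bond order at the transition state of the methyl-bearing carbon at terminal nitrogen path, and N8-C5 has made 43% of its change in bond order.

Then the other pairing, N6 with C5 and N8 with C7. Again the reacting atoms form a ring of five atoms, and this structure has 2.18 Å for N6-C5 and 2.12 Å for N8-C7 at the transition state of the methyl-bearing carbon at substituted nitrogen path. On the same measure, N6-C5 has made 32% of its change in bond order, and N8-C7 has made 38% of its change in bond order.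

I have both structures, so I turn to the energies. Unless the sentence names something else, read every energy as electronic energy at ωB97M-V/def2-TZVP on geometries from B3LYP-D3(BJ)/def2-SVP in the gas phase and every barrier as measured from the separated molecules. Setting the two paths side by side, from the methyl-bearing carbon at terminal nitrogen path to the methyl-bearing carbon at substituted nitrogen path the barrier in electronic energy above the separated molecules at ωB97M-V/def2-TZVP//B3LYP-D3(BJ)/def2-SVP in the gas phase goes up by 2.9 kcal/mol, from 19.2 kcal/mol to 22.1 kcal/mol. On those barriers, the methyl-bearing carbon at terminal nitrogen path is favoured over the methyl-bearing carbon at substituted nitrogen path, of the paths computed.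

What sets the two transition states apart? I begin with the balance between the new bonds. N8-C5 is further along than N6-C7 at the transition state of the methyl-bearing carbon at terminal nitrogen path. For the other pairing I compare the lengths: N8-C7 at the transition state of the methyl-bearing carbon at substituted nitrogen path, 2.12 Å, is shorter than N6-C5, 2.18 Å. Where does each structure stand on the way to the ring? The transition state is early in both paths.

Now the products, `CCO[C@H]1N(COC)N=NC1(C)C` and `CCO[C@@H]1N=NN(COC)C1(C)C`. How do their energies compare? The reaction energy in electronic energy between the separate, relaxed molecules of the two sides at ωB97M-V/def2-TZVP//B3LYP-D3(BJ)/def2-SVP in the gas phase on the methyl-bearing carbon at substituted nitrogen path, -32.8 kcal/mol, is higher than that on the methyl-bearing carbon at terminal nitrogen path, -36.7 kcal/mol.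

One last look at the barriers, from the geometries themselves: the barrier in electronic energy above the separated molecules at B3LYP-D3(BJ)/def2-SVP in the gas phase on the methyl-bearing carbon at terminal nitrogen path, 12.4 kcal/mol, is lower than that on the methyl-bearing carbon at substituted nitrogen path, 15.0 kcal/mol.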